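The forecaster saw the structures and the list of bonds that change. It saw no number of the calculation. So I begin where it began, with the step as drawn: `C=[C:8](/[C:4](N)=[CH:9]\[OH:7])[CH2:5]O>>O[CH3:5].C=[C:8]=[C:4](N)[CH:9]=[O:7]`.

I read the left side. C8 carries a methylene end and also C5, which bears a hydroxyl. C8 is joined to C4 as well. C4 bears the amino group and a double bond to C9. C9 holds O7, and O7 holds H7. Now the right side. The former H7 is bonded to C5, so C5 leaves with its hydroxyl as methanol. The other fragment keeps C8, C4, C9 and O7, with a carbonyl at one end and a methylene at the other.

Which bonds must change? C5-H7 forms. O7-H7 breaks. C5-C8 breaks. C9-O7 rises to a double bond. C4-C9 drops to a single bond. C4-C8 rises to a double bond. I trace the reacting atoms: H7, O7, C9, C4, C8, C5. They form a ring of six atoms, closed by H7 between O7 and C5.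

Now the forecaster's reasoning. The forecaster reasoned that a carbon-carbon sigma bond and an oxygen-hydrogen bond would both be lost. It reasoned that the gain would be a carbon-hydrogen bond and a carbonyl pi bond alone. It thought the cumulated double bonds of the product would add to the cost. It expected the change from enol to aldehyde to take some of that cost back. It expected the conjugation of the amino and formyl groups across the allene to do the same, but that premise is mistaken: both groups sit on C4 and are only cross-conjugated through the C4-C8 double bond. It concluded with one definite figure for the barrier.

The forecaster pictured O7-H7 stretched, with H7 on its way to C5. It pictured C5-C8 lengthened past bonding and still short of separation. It reasoned that a partly moved hydrogen would balance a partly broken carbon-carbon bond. The forecaster concluded that the transition state would be central.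

I turn to the energies now. What follows is electronic energy at ωB97M-V/def2-TZVP on geometries from B3LYP-D3(BJ)/def2-SVP in the gas phase wherever nothing else is named, with each barrier counted from the minimum at the reactant end of the path. I take the balance of the whole step to begin with. The calculation gives a 19.7 kcal/mol reaction energy in electronic energy between the minima at the two ends of the path at ωB97M-V/def2-TZVP//B3LYP-D3(BJ)/def2-SVP in the gas phase.

Next I ask how high the saddle point stands. On the geometries optimised at B3LYP-D3(BJ)/def2-SVP, the saddle point's and those of the minima on both sides, the barrier in electronic energy above the minimum at the reactant end of the path in the gas phase comes to 66.0 kcal/mol at B3LYP-D3(BJ)/def2-SVP, 72.3 kcal/mol at M06-2X/def2-TZVP and 71.2 kcal/mol at ωB97M-V/def2-TZVP. The blind forecast of 44.0 kcal/mol for the barrier in electronic energy above the minimum at the reactant end of the path at ωB97M-V/def2-TZVP//B3LYP-D3(BJ)/def2-SVP in the gas phase came out 27.2 kcal/mol too low.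

Now the geometry, one bond at a time. I start with the bond that gives up H7. The optimised structures have O7-H7 at 0.97 Å at the reactant end of the path and O7-H7 at 1.28 Å at the transition state. The forecast of 1.22 Å for O7-H7 came out 0.06 Å too short, which counts as a hit.

Then the carbon skeleton. Here I read C5-C8 at 1.52 Å at the reactant end of the path and C5-C8 at 2.20 Å at the transition state. On this carbon-carbon bond, the forecast of 2.10 Å for C5-C8 came out 0.10 Å too short, which counts as a hit.

That leaves the bond that H7 is making. The path has C5-H7 at 1.36 Å and C5-H7 at 1.10 Å at the product end of the path.

Lengths are done. I want bond orders and charges now. Charges are IAO charges and bond orders are Wiberg bond orders in the IAO basis, at B3LYP-D3(BJ)/def2-SVP. The saddle point has a bond order of 0.44 for C5-H7 at the transition state, a bond order of 0.39 for O7-H7 and a bond order of 0.33 for C5-C8. The bond order of C5-C8 at the transition state, 0.33, is smaller than that of O7-H7, 0.39. Around the rest of the ring I read a bond order of 1.38 for C9-O7 at the transition state, a bond order of 1.38 for C4-C9 and a bond order of 1.33 for C4-C8.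

What about the atom in transit? H7 carries a charge of 0.35 e on H7 at the reactant end of the path and a charge of 0.25 e on H7 at the transition state. Its destination C5 has a charge of -0.03 e on C5 at the reactant end of the path and a charge of -0.17 e on C5 at the transition state. Its origin O7 has a charge of -0.46 e on O7 at the reactant end of the path and a charge of -0.45 e on O7 at the transition state.

How far has each bond come? C5-H7 has made 45% of its change in bond order, and O7-H7 has made 54% of its change in bond order. Then, C5-C8 has made 67% of its change in bond order. C5-C8 is further along than C5-H7 at the transition state. On average the three forming and breaking bonds stand at 56% of their change in bond order at the transition state.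

I ask about the whole path. Along the path the bonds change in one stage.

That leaves the character of the saddle point itself. The blind forecast that the transition state would be central holds: this is a central transition state.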